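`Fc1ccc([C:2]#[N+:4][CH2-:6])cc1.CS[C:8]#[CH:1]`

"Does the group on C2 change anything in this ring-forming reaction?" That is what you asked me, and it deserves a slow answer.

Let me sharpen it into one question: across four different groups on C2, how high is the barrier, and which other quantity goes along with it?

Start with the reaction itself, drawn here for the 4-fluorophenyl member: `Fc1ccc([C:2]#[N+:4][CH2-:6])cc1.CS[C:8]#[CH:1]>>CS[C:8]1=[CH:1][C:2](c2ccc(F)cc2)=[N:4][CH2:6]1`. Take the reactants one at a time. In `Fc1ccc([C:2]#[N+:4][CH2-:6])cc1` you find a chain of three atoms, C2, N4 and C6. C2 is triply bonded to N4, N4 bears a positive formal charge, and C6 is a methylene end with a negative formal charge. The other reactant, `CS[C:8]#[CH:1]`, has a triple bond between C8 and C1, with a methylthio group on C8 and a hydrogen on C1.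

Now put your finger on each of those atoms and look for it in the product, `CS[C:8]1=[CH:1][C:2](c2ccc(F)cc2)=[N:4][CH2:6]1`. C2 has a new neighbour, C1. C6 has a new neighbour, C8. Those are the two new bonds: C2-C1 forms, and C6-C8 forms. The two ends of the chain have met the two ends of the triple bond, the hydrogen-bearing carbon going to C2 and the sulfur-bearing carbon going to C6. The drawn product holds a five-membered ring of C8, C1, C2, N4 and C6. C1-C8 and C2-N4, triple bonds in the reactants, are drawn as double bonds in the product, and neither N4 nor C6 carries a formal charge there. Every atom of both reactants stays in the product, and nothing leaves. All of this is common to the four members, and the labels are the same in each.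

What differs? One place only, the group on C2. In `[CH2-:6][N+:4]#[C:2]c1ccc(F)cc1` it is the 4-fluorophenyl group, in `[CH2-:6][N+:4]#[C:2]C(C)(C)C` the tert-butyl group, in `[CH2-:6][N+:4]#[C:2]CC` the ethyl group, and in `[CH2-:6][N+:4]#[C:2]c1ccccc1` the phenyl group. Notice where that sits: directly on an atom that takes one of the new bonds, and it stays there in the product. The atoms C6, C8 and C1 carry the same substituents throughout.

The drawings sort these four into two pairs. In the 4-fluorophenyl and phenyl members, C2 is bonded to a carbon of a six-membered carbon ring, and the two differ by a fluorine on the ring carbon opposite that attachment. In the tert-butyl and ethyl members, C2 is bonded to a saturated carbon, which bears three methyl groups in the one case, and a methyl group and two hydrogens in the other.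

The drawing takes us this far and stops. It gives no height for the barrier, no distance and no place on the path. So the open questions have to go to the calculation, one at a time. How high is the climb for each group? Do the two drawn pairs come apart in it?

A word on the energies comes first: energies are given in electronic energy at ωB97M-V/def2-TZVP//B3LYP-D3(BJ)/def2-SVP in the gas phase and a barrier is counted from the separated molecules, unless something else is named.

Take one member from each pair to begin with. The barrier in electronic energy above the separated molecules at ωB97M-V/def2-TZVP//B3LYP-D3(BJ)/def2-SVP in the gas phase for the tert-butyl member, 4.4 kcal/mol, is lower than that for the 4-fluorophenyl member, 5.5 kcal/mol. Then come the other two, again one from each pair. The barrier in electronic energy above the separated molecules at ωB97M-V/def2-TZVP//B3LYP-D3(BJ)/def2-SVP in the gas phase for the ethyl member, 4.6 kcal/mol, and that for the phenyl member, 5.3 kcal/mol, are about the same. The four members span a range of 1.1 kcal/mol between the lowest and the highest value of the barrier in electronic energy above the separated molecules at ωB97M-V/def2-TZVP//B3LYP-D3(BJ)/def2-SVP in the gas phase in the series.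

Next, a single other quantity: does the reaction energy shift from member to member along with the barrier? In rising order of the reaction energy in electronic energy between the separate, relaxed molecules of the two sides at ωB97M-V/def2-TZVP//B3LYP-D3(BJ)/def2-SVP in the gas phase: the ethyl member, -100.1 kcal/mol, and the tert-butyl member, -100.0 kcal/mol, and the phenyl member, -99.6 kcal/mol, and the 4-fluorophenyl member, -99.5 kcal/mol, about the same.

The following quantities belong to the transition state, and they need a definition: the bond orders are of Wiberg's kind, in the IAO basis, at B3LYP-D3(BJ)/def2-SVP. Where on the path does that point stand? The transition state is early in all four members.

How far have the two forming bonds come, member by member? On average the two forming bonds stand at 17% of their change in bond order at the transition state of the 4-fluorophenyl member, and on average the two forming bonds stand at 16% of their change in bond order at the transition state of the tert-butyl member. Beside these stand the remaining two: on average the two forming bonds stand at 16% of their change in bond order at the transition state of the ethyl member, and on average the two forming bonds stand at 17% of their change in bond order at the transition state of the phenyl member.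

Now open up that average into its two bonds, for one member of each drawn pair. C2-C1 has made 19% of its change in bond order, and C6-C8 has made 14% of its change in bond order. C2-C1 has made 18% of its change in bond order at the transition state of the tert-butyl member, and C6-C8 has made 14% of its change in bond order.

From bond orders we can turn to plain distances. Which of the two gaps is the shorter at this point? C2-C1 at the transition state of the 4-fluorophenyl member, 2.39 Å, is shorter than C6-C8, 2.65 Å, and C2-C1 at the transition state of the tert-butyl member, 2.39 Å, is shorter than C6-C8, 2.68 Å. Turning to the remaining two, C2-C1 at the transition state of the ethyl member, 2.39 Å, is shorter than C6-C8, 2.68 Å, while C6-C8 at the transition state of the phenyl member, 2.69 Å, is longer than C2-C1, 2.37 Å.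

One quantity remains: how evenly do the two new bonds change? The optimised structures have a synchronicity of 0.88 at the transition state of the 4-fluorophenyl member and a synchronicity of 0.87 at the transition state of the tert-butyl member. Next to these stand a synchronicity of 0.87 at the transition state of the ethyl member and a synchronicity of 0.86 at the transition state of the phenyl member.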